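The reactant `CN(C)C(=O)[C@@H:6]1[CH:1]=[CH:4][CH:3]=[CH:7]C1` is a six-membered ring that holds a conjugated diene and two saturated carbons. One of these, C6, carries the dimethylamide group and the hydrogen H6, and it is joined directly to C1, one end of the diene. The diene runs from C1 through C4 and C3 to C7, and C7 is joined to the unlabelled methylene carbon that closes the ring back to C6. In the product `CN(C)C(=O)[C:6]1=[CH:1][CH:4]=[CH:3][CH2:7]C1` the hydrogen stands on C7. As drawn, H6-C6 breaks and H6-C7 forms. C6-C1 rises to a double bond, C1-C4 drops to a single bond, C4-C3 rises to a double bond and C3-C7 drops to a single bond. The amide carbonyl, which is attached to a saturated carbon in the reactant, is attached to a carbon of the diene in the product.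

From the structures alone, the forecaster pictured a hydrogen shared between C6 and C7 in one cyclic arrangement. It reasoned that no intermediate could exist, so the path should run in one stage. The forecaster argued that the loss of the old bond to hydrogen and the making of the new one would be a single motion, so that the two changes should come together. On the barrier, the forecaster reasoned that a six-membered ring would have to bring C6 and C7 close enough for the hydrogen to bridge them, and that this should be costly. It thought that the amide would help, since the carbonyl would become conjugated with the diene in the product and could take up negative character on C6 as the hydrogen leaves. The forecaster judged that the driving force would be moderate and expected the bridged arrangement to be symmetric by nature, so that the transition state should be central.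

Two conventions come ahead of the numbers: energies are given in electronic energy at B3LYP-D3(BJ)/def2-SVP in the gas phase, unless something else is named, and a barrier is counted from the minimum at the reactant end of the path, and the bond orders are of Wiberg's kind, in the IAO basis. The place to look near the reactant end is the hydrogen and its two carbons: at 8% of the stretch of the path in which the bonds change the electronic energy at B3LYP-D3(BJ)/def2-SVP in the gas phase is 18.4 kcal/mol above the minimum at the reactant end of the path, with H6-C7 at 2.01 Å (bond order 0.05), H6-C6 at 1.13 Å (0.84). What does the top of the path cost? At the saddle point the calculation finds a 39.5 kcal/mol barrier in electronic energy above the minimum at the reactant end of the path at B3LYP-D3(BJ)/def2-SVP in the gas phase, and a single-point energy on the same geometry yields a 41.7 kcal/mol barrier in electronic energy above the minimum at the reactant end of the path at ωB97M-V/def2-TZVP//B3LYP-D3(BJ)/def2-SVP in the gas phase. On the height, the blind forecast of 34.0 kcal/mol for the barrier in electronic energy above the minimum at the reactant end of the path at B3LYP-D3(BJ)/def2-SVP in the gas phase came out 5.5 kcal/mol too low. Where does the saddle point lie among the bond changes? The blind forecast that the transition state would be central holds: judged by how far the bond changes have come, the transition state is central.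

Beyond the top, the same three atoms are worth a second look on the product side: at 79% of the stretch of the path in which the bonds change the electronic energy at B3LYP-D3(BJ)/def2-SVP in the gas phase is 24.9 kcal/mol above the minimum at the reactant end of the path, with H6-C7 at 1.21 Å (bond order 0.79), H6-C6 at 1.83 Å (0.11). As for the form of the profile, the blind forecast that the path would run in one stage holds: the path has a single stage. Concerning the sequence of H6-C6 and H6-C7: the forecast that the two bonds would change together along the path is left without a verdict here.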